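How high is the barrier for `COC(OC)[C:4]1([C:9](=O)[N:2]=[N+:3]=[N-:8])CC1>>COC(OC)[C:4]1([N:2]=[C:9]=O)CC1.[N:3]#[N:8]`, and what does its transition state look like?

A blind forecaster tried this before any calculation reached it, and that is a good place to start. It could see the two sides of the reaction, the list of bonds that change, the level, the medium and what was asked. It could not see a single number of the calculation.

Let us read the left side as it did. C4 belongs to a three-membered ring, and its two ring neighbours are methylene groups. C4 also carries a dimethoxymethyl group and the carbonyl carbon C9. C9 holds an oxygen and the nitrogen chain N2, N3, N8, drawn with a plus charge on N3 and a minus charge on N8. On the right, C4 is bonded to N2, N2 is bonded to C9, and C9 still holds its oxygen. N3 and N8 have left as `[N:3]#[N:8]`. So C4-N2 forms, C4-C9 breaks and N2-N3 breaks.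

The step drawn here, read from left to right, is a Curtius rearrangement.

The forecaster pictured C4 sliding from C9 onto N2 in one motion with the loss of dinitrogen. It reasoned that the barrier would depend on how willing the migrating carbon was to share its electrons with the emerging electron-deficient nitrogen. The forecaster thought that a carbon in a three-membered ring would be a comparatively good migrating group. It judged that the dimethoxymethyl group would oppose the migration slightly. The forecaster concluded that the reorganisation of the bonds would still demand real free energy, and it named a figure for that climb. It expected C4-C9 to be stretched but still present, and it expected C4-N2 to be forming and still long. The forecaster reasoned that bond breaking and bond making would be about equally advanced, so the transition state should be central.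

Now to the calculation, and first a word on how its energies are counted: barriers are counted from the reactant at its lowest located minimum; unless something else is named they are given in free energy (harmonic, 1 atm), in the gas phase, at ωB97M-V/def2-TZVP//B3LYP-D3(BJ)/def2-SVP. For the step as a whole, the calculation puts down a reaction energy of -65.3 kcal/mol in free energy (harmonic, 1 atm) between the separate, relaxed molecules of the two sides at ωB97M-V/def2-TZVP//B3LYP-D3(BJ)/def2-SVP in the gas phase.

How high is the pass on the way there?

Keeping the structures of the saddle point and of the minima on both sides as B3LYP-D3(BJ)/def2-SVP gave them, the barrier in free energy (harmonic, 1 atm) above the reactant at its lowest located minimum in the gas phase is 34.5 kcal/mol at B3LYP-D3(BJ)/def2-SVP, 29.6 kcal/mol at B3LYP/6-31G(d), 31.3 kcal/mol at M06-2X/6-31G(d), 37.1 kcal/mol at ωB97X-D/def2-SVP and 26.6 kcal/mol at ωB97M-V/def2-TZVP. The blind forecast of 27.0 kcal/mol for the barrier in free energy (harmonic, 1 atm) above the reactant at its lowest located minimum at ωB97M-V/def2-TZVP//B3LYP-D3(BJ)/def2-SVP in the gas phase lies 0.4 kcal/mol over the calculated value and counts as a hit.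

What does a surrounding continuum do to that climb? Going from the gas phase to the SMD (solvation model based on density) continuum model of acetonitrile at B3LYP-D3(BJ)/def2-SVP, in electronic energy, moves the barrier, counted from the reactant at its lowest located minimum, by 0.5 kcal/mol, which counts as about the same. Going from the gas phase to the SMD (solvation model based on density) continuum model of toluene at B3LYP-D3(BJ)/def2-SVP, in electronic energy, moves the barrier, counted from the reactant at its lowest located minimum, by 0.0 kcal/mol, which counts as about the same.

Let us go up to the saddle point itself. It carries a single imaginary frequency of 564i cm-1, and the path has a single stage. Look next at what moves in that mode: N2-N3 makes up 69% of the stretching of the three forming and breaking bonds in the imaginary mode, and C4-N2 makes up 29% of the stretching of the three forming and breaking bonds in the imaginary mode. The remaining share belongs to the third bond: C4-C9 makes up 2% of the stretching of the three forming and breaking bonds in the imaginary mode.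

Now take the distances one bond at a time. For the bond that forms, the path closes with a C4-N2 distance of 1.42 Å at the product end of the path, and the optimised saddle point has a C4-N2 distance of 2.14 Å at the transition state. The forecast of 2.05 Å for C4-N2 is 0.09 Å shorter than the calculated value and counts as a hit.

The bond that C4 gives up starts from a C4-C9 distance of 1.49 Å at the reactant end of the path and stands at a C4-C9 distance of 1.58 Å at the transition state. The forecast of 1.95 Å for C4-C9 is 0.37 Å longer than the calculated value.

The bond to the leaving nitrogen spans an N2-N3 distance of 1.24 Å at the reactant end of the path and an N2-N3 distance of 1.79 Å at the transition state.

That leaves the question of how far each bond has come, and distances alone are a poor guide there. For this part of the answer, the bond orders are of Wiberg's kind, in the IAO basis and the charges are IAO charges, at B3LYP-D3(BJ)/def2-SVP. Bond by bond, the saddle point has a C4-N2 bond order of 0.18 at the transition state, a C4-C9 bond order of 0.78 and an N2-N3 bond order of 0.49. Beside them stand a C9-N2 bond order of 1.43 and an N3-N8 bond order of 2.87.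

What about the sequence along the path? Along the path N2-N3 changes before C4-N2. Along the path C4-C9 and C4-N2 change together. The balance among the changing bonds comes to a synchronicity of 0.55 at the transition state.

Finally, put each bond on a scale from its start to its end. C4-N2 stands at 17% of its change in bond order at the transition state. C4-C9 stands at 22% of its change in bond order. N2-N3 stands at 67% of its change in bond order. On average the three forming and breaking bonds stand at 35% of their change in bond order. The blind forecast that the transition state would be central does not hold: the saddle point is early.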